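This case can open with the frontier orbital energies of the two molecules, and those molecules are fixed by the reaction as drawn: `COC(=O)C[C:2]#[N+:9][S-:4].COC(=O)[C:8]#[N:1]>>COC(=O)C[c:2]1[n:9][s:4][c:8](C(=O)OC)[n:1]1`. Partner A is `COC(=O)C[C:2]#[N+:9][S-:4]`, which bears C2, S4 and N9, and partner B is `COC(=O)[C:8]#[N:1]`, which bears N1 and C8. The step drawn here, read from left to right, is a 1,3-dipolar cycloaddition of a nitrile sulfide to a cyano group. The level is ωB97M-V/def2-TZVP//B3LYP-D3(BJ)/def2-SVP in the gas phase, the energies are given in electronic energy and a barrier is counted from the separated molecules, unless something else is named. For the frontier orbitals, the calculation places the HOMO of partner A at -5.8 eV at B3LYP-D3(BJ)/def2-SVP and the LUMO of partner A at -0.6 eV at B3LYP-D3(BJ)/def2-SVP. Beside them stand the HOMO of partner B at -8.9 eV at B3LYP-D3(BJ)/def2-SVP and the LUMO of partner B at -2.1 eV at B3LYP-D3(BJ)/def2-SVP. Which pairing of an occupied with an empty orbital lies closer? The gap from the HOMO of partner A to the LUMO of partner B at B3LYP-D3(BJ)/def2-SVP, 3.7 eV, is smaller than the gap from the HOMO of partner B to the LUMO of partner A at B3LYP-D3(BJ)/def2-SVP, 8.3 eV.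

The drawn structures settle what has to change. Two bonds have to form, C2-N1 and S4-C8. The product as drawn holds a five-membered ring. C2 carries a methylene end that bears an ester group, and C8 carries an ester group of its own. How long are the new bonds at the transition state, how far has each come, and where does that point lie between the two ends of the path?

The optimised saddle point has 2.06 Å for C2-N1 and 2.62 Å for S4-C8 at the transition state. The product structure has a C2-N1 distance of 1.37 Å at the product end of the path and an S4-C8 distance of 1.74 Å. For the progress of these bonds, bond orders are Wiberg bond orders in the IAO basis and charges are IAO charges, at B3LYP-D3(BJ)/def2-SVP. The saddle point carries a C2-N1 bond order of 0.29 at the transition state and an S4-C8 bond order of 0.25. C2-N1 has made 23% of its change in bond order, and S4-C8 has made 21% of its change in bond order. At the transition state, C2-N1 and S4-C8 are about equally far along. The multiple bonds of the two partners stand at a C2-N9 bond order of 2.23 at the transition state and an N1-C8 bond order of 2.57. The transition state is early, and along the path the bonds change in one stage.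

Which partner gives electrons on the way to this point? Partner A has given up 0.13 e of charge at the transition state, and partner B has taken up 0.13 e of charge at the transition state.

What does it cost, in turn, to bend each partner into its shape at the saddle point? The electronic distortion energy of partner B at B3LYP-D3(BJ)/def2-SVP in the gas phase, 4.0 kcal/mol, is smaller than that of partner A, 15.2 kcal/mol. Set against this cost stands an electronic interaction energy of -20.2 kcal/mol between the two distorted partners at the transition state at B3LYP-D3(BJ)/def2-SVP in the gas phase.

How high is the climb? The computed step has a barrier of 2.6 kcal/mol above the separated molecules, in electronic energy at ωB97M-V/def2-TZVP//B3LYP-D3(BJ)/def2-SVP in the gas phase. And where does it end? The path closes with a -65.6 kcal/mol reaction energy between the separate, relaxed molecules of the two sides, in electronic energy at ωB97M-V/def2-TZVP//B3LYP-D3(BJ)/def2-SVP in the gas phase.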